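What happens along the path when this open chain closes to a ring?

Let us begin at the reactant end of the path, with every bond as drawn on the left of this reaction: `c1ccc([C:9]#[N+:6][N-:5][C:4](c2ccco2)=[O:7])cc1>>c1ccc(-[c:9]2[o:7][c:4](-c3ccco3)[n:5][n:6]2)cc1`. The step drawn here, read from left to right, is a ring closure of an N-acyl nitrile imine to a 1,3,4-oxadiazole.

Take the left side atom by atom. C9 carries the phenyl ring and is joined by a triple bond to N6, which bears a formal positive charge. N6 is bonded to N5, which bears a formal negative charge. N5 is bonded to C4, and C4 carries the furan ring and a double bond to O7. So the chain runs C9, N6, N5, C4, O7, and its two ends are C9 and O7.

Now the right side. It holds a new five-membered ring with two nitrogens, one oxygen and two carbons, and the phenyl ring and the furan ring stand on the two carbons. One bond forms, C9-O7, and that bond closes the ring. C4-O7 drops to a single bond. N5-C4 gains double-bond character. C9-N6, a triple bond on the left, is part of the ring on the right. Both formal charges are gone on the right.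

Two conventions come next. Barriers are counted from the minimum at the reactant end of the path; unless something else is named they are given in electronic energy, in the gas phase, at B3LYP-D3(BJ)/def2-SVP. Charges are IAO charges and bond orders are Wiberg bond orders in the IAO basis.

The atoms to watch are C9 and O7, the two ends of the chain. 2% into the stretch of the path in which the bonds change, the electronic energy at B3LYP-D3(BJ)/def2-SVP in the gas phase stands at 5.7 kcal/mol above the minimum at the reactant end of the path; C9-O7 is 2.56 Å long (bond order 0.10).

Where does the transition state lie? The transition state lies at 30% of the stretch of the path in which the bonds change.

How far have the bond changes come there? Judged by how far the bond changes have come, the transition state is early.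

How high is the climb to it? The calculation gives a barrier in electronic energy above the minimum at the reactant end of the path at B3LYP-D3(BJ)/def2-SVP in the gas phase that comes to 7.0 kcal/mol. Beside it stands a barrier in electronic energy above the minimum at the reactant end of the path at ωB97M-V/def2-TZVP//B3LYP-D3(BJ)/def2-SVP in the gas phase that comes to 5.4 kcal/mol.

Along the path the bonds change in one stage.

At which point of the stretch is C9-O7 half changed? C9-O7 is half changed at 63% of the stretch of the path in which the bonds change.

Look again at C9 and O7. 75% into the stretch of the path in which the bonds change, the electronic energy at B3LYP-D3(BJ)/def2-SVP in the gas phase stands at 4.8 kcal/mol below the minimum at the reactant end of the path; C9-O7 is 1.75 Å long (bond order 0.73).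

Remember that the point at 75% of that stretch is not the path's end: its energy stands 26.0 kcal/mol above the minimum at the product end of the path. The step as a whole has a -30.8 kcal/mol reaction energy in electronic energy between the minima at the two ends of the path at B3LYP-D3(BJ)/def2-SVP in the gas phase. This step's reaction energy is better taken from ωB97M-V/def2-TZVP, which on the same geometries gives -39.3 kcal/mol.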